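`[H]/[N:6]=[C:2](/[C:9](N)=[N:4]/N)[NH:7]C`

I begin with the bonds. N7-N4 forms. N7-C2 breaks. That is the whole of what the drawing asks of the sigma frame.

I read the reactant, `[H]/[N:6]=[C:2](/[C:9](N)=[N:4]/N)[NH:7]C`. C2 carries the imine nitrogen N6, the methylamino nitrogen N7 and the carbon C9. C9 carries an amino group and is doubly bonded to N4, which bears a further amino group. So N7 sits on C2, and N4 sits two atoms along, on C9.

Now the product, `C[NH:7][N:4](N)[C:9](N)=[C:2]=[NH:6]`. N7 has left C2 and is attached to N4. C9-N4 drops to a single bond. C9-C2 rises to a double bond. C2 now holds two double bonds as drawn, one to C9 and one to N6. N4 has three single bonds, to C9, to N7 and to its amino group.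

I trace the atoms that take part in the shift. N7, C2, C9, N4. At the saddle point the reacting atoms form a ring of four atoms.

Now I need energies, and a convention for them: barriers are counted from the minimum at the reactant end of the path; unless something else is named they are given in electronic energy, in the gas phase, at B3LYP-D3(BJ)/def2-SVP. The saddle point and both minima were optimised there, and each other level is a single point on those geometries.

How high is the climb from the reactant minimum? The calculation gives a barrier of 96.8 kcal/mol in electronic energy above the minimum at the reactant end of the path at B3LYP-D3(BJ)/def2-SVP in the gas phase. Where does the path end? The calculation gives a 70.2 kcal/mol reaction energy in electronic energy between the minima at the two ends of the path at B3LYP-D3(BJ)/def2-SVP in the gas phase.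

What does the dispersion term do to this number? I strip it off and keep everything else. The calculation then gives a barrier of 97.2 kcal/mol in electronic energy above the minimum at the reactant end of the path at B3LYP/def2-SVP//B3LYP-D3(BJ)/def2-SVP in the gas phase. For the shift, at B3LYP-D3(BJ)/def2-SVP, in electronic energy, the D3(BJ) dispersion term moves the barrier, counted from the minimum at the reactant end of the path, by 0.4 kcal/mol, which counts as about the same. The end of the path comes out as a 69.9 kcal/mol reaction energy in electronic energy between the minima at the two ends of the path at B3LYP/def2-SVP//B3LYP-D3(BJ)/def2-SVP in the gas phase.

What does the remaining level say? The calculation gives a barrier of 96.1 kcal/mol in electronic energy above the minimum at the reactant end of the path at ωB97M-V/def2-TZVP//B3LYP-D3(BJ)/def2-SVP in the gas phase. For the product side it gives a 69.1 kcal/mol reaction energy in electronic energy between the minima at the two ends of the path at ωB97M-V/def2-TZVP//B3LYP-D3(BJ)/def2-SVP in the gas phase. How far has the barrier moved against the geometry's own level? Here, in electronic energy in the gas phase, the change from B3LYP-D3(BJ)/def2-SVP to ωB97M-V/def2-TZVP//B3LYP-D3(BJ)/def2-SVP moves the barrier, counted from the minimum at the reactant end of the path, by 0.7 kcal/mol, which counts as about the same.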